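The forecaster could see the structures and the bonds that change, and it knew what was being asked. It could see no number of the calculation: no energy, no length, no charge. The step as drawn is `CC(C)[S:2][O:9][CH2:8][C:4]#[C:3]c1ccco1>>CC(C)[S@@:2](=[O:9])[C:3](c1ccco1)=[C:4]=[CH2:8]`.

As drawn, from left to right, this step is a [2,3]-sigmatropic rearrangement of a propargylic sulfenate to an allenyl sulfoxide.

What do the drawn structures say? In the reactant, S2 carries an isopropyl group and is bonded to O9. O9 is bonded to the methylene carbon C8, C8 is joined to the alkyne carbon C4, and the triple bond from C4 runs to C3, which bears a furan ring. In the product, S2 keeps its isopropyl group, holds O9 by a double bond and is bonded to C3. C3, C4 and C8 make up an allene, with the furan ring still on C3. So C3-S2 forms and C8-O9 breaks in the same step. The reacting atoms form a ring of five atoms at the transition state.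

How hard should this step be? The forecaster reasoned that the small ring and the well-aligned electron flow would ease the passage. It argued that no bond would be fully broken before the new one formed. The forecaster thought the furan ring on C3 would help as sulfur approached. From these points the forecaster inferred a definite free-energy barrier.

What should the transition state look like? The forecaster thought that bonds forming and breaking at once would make it central. It expected the forming C3-S2 bond to be long and the breaking C8-O9 bond to be stretched. It guessed a distance for each.

Now to the calculation, and to the plainest question about the path: how many stages does it have? The path has a single stage.

How far apart are the atoms of the two changing bonds? For the sulfur-carbon bond the calculation has a C3-S2 distance of 1.87 Å at the product end of the path and a C3-S2 distance of 2.11 Å at the transition state. The forecast of 2.40 Å for C3-S2 came out 0.29 Å too long.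

The carbon-oxygen bond comes next, with a C8-O9 distance of 1.43 Å at the reactant end of the path. The optimised saddle point has a C8-O9 distance of 1.76 Å at the transition state. The forecast of 1.95 Å for C8-O9 came out 0.19 Å too long.

Distances alone leave the electrons out of the account. Charges are IAO charges and bond orders are Wiberg bond orders in the IAO basis, at B3LYP-D3(BJ)/def2-SVP. The two drawn changes appear as C3-S2 with a bond order of 0.54 at the transition state and C8-O9 with a bond order of 0.57. Around the ring the calculation also has C4-C8 with a bond order of 1.37, O9-S2 with a bond order of 1.07 and C3-C4 with a bond order of 2.10. C3-S2 stands at 69% of its change in bond order. C8-O9 stands at 41% of its change in bond order. At the transition state, C8-O9 is less advanced than C3-S2. The two forming and breaking bonds have made 55% of their change in bond order on average at the transition state. The blind forecast that the transition state would be central holds: the transition state is central.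

What happens to the charges on the atoms of the sulfur-oxygen unit? The calculation has S2 with a charge of 0.29 e at the reactant end of the path and S2 with a charge of 0.73 e at the transition state. Beside them stand O9 with a charge of -0.50 e at the reactant end of the path and O9 with a charge of -0.64 e at the transition state. At the two carbons at the ends of the rearranging chain, the values are C3 with a charge of -0.06 e at the reactant end of the path and C3 with a charge of -0.13 e at the transition state, then C8 with a charge of -0.05 e at the reactant end of the path and C8 with a charge of -0.10 e at the transition state.

That leaves the energies, which need a convention. The setting, unless another is named: free energy (low modes after Grimme, 1 M), ωB97M-V/def2-TZVP//B3LYP-D3(BJ)/def2-SVP, the gas phase, with a barrier measured from the minimum at the reactant end of the path. The step comes out with a reaction energy of -3.3 kcal/mol at ωB97M-V/def2-TZVP//B3LYP-D3(BJ)/def2-SVP in the gas phase, in free energy (low modes after Grimme, 1 M), between the minima at the two ends of the path.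

Does a surrounding continuum move the barrier? Going from the gas phase to the SMD (solvation model based on density) continuum model of toluene at B3LYP-D3(BJ)/def2-SVP, in electronic energy, moves the barrier, counted from the minimum at the reactant end of the path, by 0.5 kcal/mol: the two values count as about the same. Going from the gas phase to the SMD (solvation model based on density) continuum model of acetonitrile at B3LYP-D3(BJ)/def2-SVP, in electronic energy, moves the barrier, counted from the minimum at the reactant end of the path, by 0.2 kcal/mol: the two values count as about the same.

How high, then, is the barrier itself? One set of structures, the saddle point and the minima on both sides as optimised at B3LYP-D3(BJ)/def2-SVP, gives a barrier in free energy (low modes after Grimme, 1 M) above the minimum at the reactant end of the path in the gas phase of 20.6 kcal/mol at B3LYP-D3(BJ)/def2-SVP, 23.3 kcal/mol at B3LYP/6-31G(d), 24.1 kcal/mol at M06-2X/6-311+G(d,p), 22.2 kcal/mol at M06-2X/def2-TZVP and 19.6 kcal/mol at ωB97M-V/def2-TZVP. The blind forecast of 18.0 kcal/mol for the barrier in free energy (low modes after Grimme, 1 M) above the minimum at the reactant end of the path at ωB97M-V/def2-TZVP//B3LYP-D3(BJ)/def2-SVP in the gas phase came out 1.6 kcal/mol too low, which counts as a hit.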